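Start with what the drawings show. The nitrile oxide `Br[C:4]#[N+:9][O-:5]` has a chain of three reacting atoms: C4, which carries bromine, then N9 with a formal positive charge, then O5 with a formal negative charge. A triple bond joins C4 and N9. The alkene `C[Si](C)(C)[C:3](C)=[CH2:6]` has a double bond between C3 and C6. C3 carries a methyl group and a trimethylsilyl group, while C6 is a methylene end.

Which ends can meet? C4 and O5 must each bond to one alkene carbon, and that can happen in two ways. On the substituted carbon at oxygen path, C4-C6 and O5-C3 form, as drawn in `Br[C:4]#[N+:9][O-:5].C[Si](C)(C)[C:3](C)=[CH2:6]>>C[Si](C)(C)[C@@:3]1(C)[O:5][N:9]=[C:4](Br)[CH2:6]1`. On the substituted carbon at carbon path, C4-C3 and O5-C6 form, as drawn in `Br[C:4]#[N+:9][O-:5].C[Si](C)(C)[C:3](C)=[CH2:6]>>C[Si](C)(C)[C@:3]1(C)[C:4](Br)=[N:9][O:5][CH2:6]1`. Either way C3-C6 drops to a single bond and C4-N9 drops to a double bond. Each product has a five-membered ring of C3, C4, C6, N9 and O5, with bromine still on C4.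

What would one anticipate from these structures alone? The forecaster reasoned that the carbon-carbon contact would be the tighter of the two. It argued that joining C4 to the bare C6 would leave the long oxygen-carbon contact to accommodate the groups on C3. The forecaster reasoned that C6 would carry the larger frontier coefficient. Partial positive character should also be better tolerated at the substituted C3. The forecaster expected that the path with the substituted carbon at oxygen would have the lower barrier, and that the silyl group would push the margin up.

Energies are given in electronic energy at ωB97M-V/def2-TZVP//B3LYP-D3(BJ)/def2-SVP in the gas phase and a barrier is counted from the separated molecules, unless something else is named. On the ordering of the two barriers, the blind forecast that the substituted carbon at oxygen path would have the lower barrier holds: the barrier in electronic energy above the separated molecules at ωB97M-V/def2-TZVP//B3LYP-D3(BJ)/def2-SVP in the gas phase on the substituted carbon at oxygen path, 7.0 kcal/mol, is lower than that on the substituted carbon at carbon path, 10.8 kcal/mol. The blind forecast of 5.0 kcal/mol for the gap by which the substituted carbon at oxygen path would lie below the other, both barriers taken in electronic energy above the separated molecules at ωB97M-V/def2-TZVP//B3LYP-D3(BJ)/def2-SVP in the gas phase, came out 1.2 kcal/mol too large, which counts as a hit.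

What do the two saddle points look like? In each, the reacting atoms form a ring of five atoms. The optimised structure of one path shows C4-C6 at 2.27 Å and O5-C3 at 2.57 Å at the transition state of the substituted carbon at oxygen path. The other path has its own optimised structure, with C4-C3 at 2.34 Å and O5-C6 at 2.35 Å at the transition state of the substituted carbon at carbon path.

Now the two paths side by side. In the calculation, the barrier in electronic energy above the separated molecules at ωB97M-V/def2-TZVP//B3LYP-D3(BJ)/def2-SVP in the gas phase of the substituted carbon at oxygen path lies 3.8 kcal/mol below that of the substituted carbon at carbon path. The substituted carbon at oxygen path is favoured over the substituted carbon at carbon path, of the paths computed.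

How far have the forming bonds come at these two structures? The bond orders are of Wiberg's kind, in the IAO basis, at B3LYP-D3(BJ)/def2-SVP. On this measure, the mean share of their change in bond order that the two forming bonds have made at the transition state of the substituted carbon at carbon path, 23%, and that at the transition state of the substituted carbon at oxygen path, 20%, are about the same. The balance between the two forming bonds is a separate question, and here the synchronicity at the transition state of the substituted carbon at oxygen path, 0.79, is smaller than that at the transition state of the substituted carbon at carbon path, 0.96. As for the position along the path, the transition state is early in both paths.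

What about the two ring products? The reaction energy in electronic energy between the separate, relaxed molecules of the two sides at ωB97M-V/def2-TZVP//B3LYP-D3(BJ)/def2-SVP in the gas phase on the substituted carbon at carbon path, -58.1 kcal/mol, and that on the substituted carbon at oxygen path, -58.3 kcal/mol, are about the same.

One last comparison comes from the level used for the geometries, where the barrier in electronic energy above the separated molecules at B3LYP-D3(BJ)/def2-SVP in the gas phase on the substituted carbon at carbon path, 5.0 kcal/mol, is higher than that on the substituted carbon at oxygen path, 1.4 kcal/mol.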